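Take the reaction as drawn, `COCc1ccc(/[C:3](=[N:9]\C)[N:5]=[N+:6]=[N-:7])cc1>>COCc1ccc(-[c:3]2[n:9](C)[n:7][n:6][n:5]2)cc1`, and look at what sits on the reacting atoms. C3 carries a benzene ring, and that ring has a methoxymethyl group at the para position. N9, joined to C3 by a double bond, carries a methyl group. Also on C3 sits N5, the start of a chain of three nitrogens, N5, N6 and N7, with a formal plus charge on N6 and a formal minus charge on N7. What has to happen? The end of the chain has to reach N9. N9-N7 is the new bond, and on the right you count a five-membered ring of C3, N9, N7, N6 and N5. The step drawn here, read from left to right, is an azide-tetrazole ring closure.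

Where do the geometries come from? The saddle point and the minima on both sides were optimised at B3LYP-D3(BJ)/def2-SVP, and each other level you meet today is a single point on those geometries. That leaves you three questions. How high is the barrier at each level? What reaction energy does each level give? And how far does each barrier stand from the one at the geometry's own level?

The level is B3LYP-D3(BJ)/def2-SVP in the gas phase and the energies are given in electronic energy, unless something else is named; a barrier is counted from the reactant at its lowest located minimum. Start at home: the calculation gives a barrier in electronic energy above the reactant at its lowest located minimum at B3LYP-D3(BJ)/def2-SVP in the gas phase that comes to 13.0 kcal/mol. Change the method and you read a barrier in electronic energy above the reactant at its lowest located minimum at PBE0-D3(BJ)/def2-SVP//B3LYP-D3(BJ)/def2-SVP in the gas phase that comes to 13.5 kcal/mol. Swap the basis set on that method and you have a barrier in electronic energy above the reactant at its lowest located minimum at PBE0-D3(BJ)/def2-TZVP//B3LYP-D3(BJ)/def2-SVP in the gas phase that comes to 13.8 kcal/mol. Then comes a barrier in electronic energy above the reactant at its lowest located minimum at ωB97X-D/def2-SVP//B3LYP-D3(BJ)/def2-SVP in the gas phase that comes to 14.3 kcal/mol. The last of the levels brings a barrier in electronic energy above the reactant at its lowest located minimum at M06-2X/def2-TZVP//B3LYP-D3(BJ)/def2-SVP in the gas phase that comes to 16.7 kcal/mol.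

Now compare the two ends of the step, in the same order. At home you find a -18.2 kcal/mol reaction energy in electronic energy between the separate, relaxed molecules of the two sides at B3LYP-D3(BJ)/def2-SVP in the gas phase. Next stands a -23.1 kcal/mol reaction energy in electronic energy between the separate, relaxed molecules of the two sides at PBE0-D3(BJ)/def2-SVP//B3LYP-D3(BJ)/def2-SVP in the gas phase. The other basis set gives a -22.9 kcal/mol reaction energy in electronic energy between the separate, relaxed molecules of the two sides at PBE0-D3(BJ)/def2-TZVP//B3LYP-D3(BJ)/def2-SVP in the gas phase. After that you meet a -23.5 kcal/mol reaction energy in electronic energy between the separate, relaxed molecules of the two sides at ωB97X-D/def2-SVP//B3LYP-D3(BJ)/def2-SVP in the gas phase. The last entry is a -20.9 kcal/mol reaction energy in electronic energy between the separate, relaxed molecules of the two sides at M06-2X/def2-TZVP//B3LYP-D3(BJ)/def2-SVP in the gas phase.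

And the third question, how far apart are the barriers? Walk through the levels once again. Going from B3LYP-D3(BJ)/def2-SVP to PBE0-D3(BJ)/def2-SVP//B3LYP-D3(BJ)/def2-SVP, in electronic energy in the gas phase, moves the barrier, counted from the reactant at its lowest located minimum, by 0.5 kcal/mol, which counts as about the same. Take the other basis set next: going from B3LYP-D3(BJ)/def2-SVP to PBE0-D3(BJ)/def2-TZVP//B3LYP-D3(BJ)/def2-SVP, in electronic energy in the gas phase, moves the barrier, counted from the reactant at its lowest located minimum, by 0.8 kcal/mol, which counts as about the same. On to the next method: going from B3LYP-D3(BJ)/def2-SVP to ωB97X-D/def2-SVP//B3LYP-D3(BJ)/def2-SVP, in electronic energy in the gas phase, raises the barrier, counted from the reactant at its lowest located minimum, by 1.3 kcal/mol. And for the final level, going from B3LYP-D3(BJ)/def2-SVP to M06-2X/def2-TZVP//B3LYP-D3(BJ)/def2-SVP, in electronic energy in the gas phase, raises the barrier, counted from the reactant at its lowest located minimum, by 3.7 kcal/mol.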